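Look at what stands on the board before any number comes in: `C[N:8]=[N+:5]=[N-:7].O=[N+]([O-])c1cccc([C:1]#[CH:3])c1>>C[n:8]1[n:5][n:7][c:1](-c2cccc([N+](=O)[O-])c2)[cH:3]1`. What sits on the reacting atoms? On the azide, a methyl group stands on N8, N7 is the bare end of the chain, and N5 lies between them. On the alkyne, C3 carries a hydrogen, and C1 carries a benzene ring with a nitro group in the meta position. Which bonds must form? Read the product: N8-C3 forms, N7-C1 forms, and a five-membered ring closes.

As drawn, from left to right, this step is a 1,3-dipolar cycloaddition of an azide to an alkyne.

Where does the geometry come from? The saddle point and the minima on both sides were optimised at B3LYP-D3(BJ)/def2-SVP, and at the saddle point the reacting atoms form a ring of five atoms. Every other level you meet today is a single point on those structures. That leaves you two open questions: how high is the barrier at the geometry's own level, and how far does the number differ from level to level?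

Energies are given in electronic energy at B3LYP-D3(BJ)/def2-SVP in the gas phase, unless something else is named, and a barrier is counted from the separated molecules. For the geometry's own level, the calculation gives a 14.0 kcal/mol barrier at B3LYP-D3(BJ)/def2-SVP in the gas phase, in electronic energy, above the separated molecules. And across the whole step? Here you have a -77.6 kcal/mol reaction energy at B3LYP-D3(BJ)/def2-SVP in the gas phase, in electronic energy, between the separate, relaxed molecules of the two sides.

Now walk through the other levels, one name at a time. Begin by keeping the functional and the basis set and removing the dispersion term. This level brings a 19.3 kcal/mol barrier at B3LYP/def2-SVP//B3LYP-D3(BJ)/def2-SVP in the gas phase, in electronic energy, above the separated molecules. Beside it stands a -72.2 kcal/mol reaction energy at B3LYP/def2-SVP//B3LYP-D3(BJ)/def2-SVP in the gas phase, in electronic energy, between the separate, relaxed molecules of the two sides. From B3LYP-D3(BJ)/def2-SVP to B3LYP/def2-SVP//B3LYP-D3(BJ)/def2-SVP the barrier, counted from the separated molecules, rises by 5.3 kcal/mol; both barriers are in electronic energy in the gas phase.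

What about another basis set, with the dispersion term back in place? Now you read a 13.3 kcal/mol barrier at B3LYP-D3(BJ)/6-31G(d)//B3LYP-D3(BJ)/def2-SVP in the gas phase, in electronic energy, above the separated molecules. Its partner is a -78.3 kcal/mol reaction energy at B3LYP-D3(BJ)/6-31G(d)//B3LYP-D3(BJ)/def2-SVP in the gas phase, in electronic energy, between the separate, relaxed molecules of the two sides. From B3LYP-D3(BJ)/def2-SVP to B3LYP-D3(BJ)/6-31G(d)//B3LYP-D3(BJ)/def2-SVP the barrier, counted from the separated molecules, moves by 0.7 kcal/mol, which counts as about the same; both barriers are in electronic energy in the gas phase.

Change the functional next, and return to the basis set of the geometry's own level. The calculation now has a 13.6 kcal/mol barrier at PBE0-D3(BJ)/def2-SVP//B3LYP-D3(BJ)/def2-SVP in the gas phase, in electronic energy, above the separated molecules. With it comes a -87.3 kcal/mol reaction energy at PBE0-D3(BJ)/def2-SVP//B3LYP-D3(BJ)/def2-SVP in the gas phase, in electronic energy, between the separate, relaxed molecules of the two sides. From B3LYP-D3(BJ)/def2-SVP to PBE0-D3(BJ)/def2-SVP//B3LYP-D3(BJ)/def2-SVP the barrier, counted from the separated molecules, moves by 0.4 kcal/mol, which counts as about the same; both barriers are in electronic energy in the gas phase.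

Keep that functional and change the basis set. You get a 16.8 kcal/mol barrier at PBE0-D3(BJ)/def2-TZVP//B3LYP-D3(BJ)/def2-SVP in the gas phase, in electronic energy, above the separated molecules. Next to it you write a -80.6 kcal/mol reaction energy at PBE0-D3(BJ)/def2-TZVP//B3LYP-D3(BJ)/def2-SVP in the gas phase, in electronic energy, between the separate, relaxed molecules of the two sides. From B3LYP-D3(BJ)/def2-SVP to PBE0-D3(BJ)/def2-TZVP//B3LYP-D3(BJ)/def2-SVP the barrier, counted from the separated molecules, rises by 2.8 kcal/mol; both barriers are in electronic energy in the gas phase.

The last functional remains. On your list goes a 17.8 kcal/mol barrier at ωB97X-D/def2-SVP//B3LYP-D3(BJ)/def2-SVP in the gas phase, in electronic energy, above the separated molecules. The step as a whole comes to a -84.5 kcal/mol reaction energy at ωB97X-D/def2-SVP//B3LYP-D3(BJ)/def2-SVP in the gas phase, in electronic energy, between the separate, relaxed molecules of the two sides. From B3LYP-D3(BJ)/def2-SVP to ωB97X-D/def2-SVP//B3LYP-D3(BJ)/def2-SVP the barrier, counted from the separated molecules, rises by 3.8 kcal/mol; both barriers are in electronic energy in the gas phase. Outside that comparison, ωB97M-V/def2-TZVP, which benchmarks usually find more accurate, gives this step a barrier of 19.4 kcal/mol and a reaction energy of -77.5 kcal/mol on the same geometries.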